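`C[C@@H:6]1OC(=O)[NH:5][CH2:2]1`

C6-H2 has to be made, and C2-H2 and C6-C2 have to be broken, in `C[C@@H:6]1OC(=O)[NH:5][CH2:2]1>>C[CH2:6]OC(=O)[NH+:5]=[CH-:2]`. A carbon-hydrogen bond forms, a carbon-carbon bond breaks, a carbon-hydrogen bond breaks and a carbon-nitrogen single bond becomes a double bond: this step and the other members of its class, steps that start from one molecule, taken from two public data sets and computed anew, share this pattern of bonds. The class takes in which changing bonds share an atom and leaves out all else in a structure; in size the members go up to 10 non-hydrogen atoms.

What is the reactant? It is a cyclic carbamate, `C[C@H:6]1[CH2:2][NH:5]C(=O)O1`, a five-membered ring of C6, an oxygen, the carbonyl carbon, N5 and C2. The ring oxygen links C6 to the carbonyl carbon, and the carbonyl carbon is also bonded to N5.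

What sits at the reacting atoms? C6 carries a methyl group, the ring oxygen and one hydrogen, and it is a stereocentre as drawn. C2 carries two hydrogens, one of them H2. N5 carries one hydrogen and the carbonyl carbon.

Where do the changing bonds meet? C6-C2 and C2-H2 share C2, C2-H2 and C6-H2 share H2, and C6-H2 and C6-C2 share C6. C2-N5 joins this set at C2.

What is new in the product? `[CH-:2]=[NH+:5]C(=O)O[CH2:6]C` is an open chain, with the ring gone. C6 now bears two hydrogens and its methyl group, an ethyl group on the oxygen. C2-N5 rises to a double bond. C2 bears one hydrogen and a formal negative charge, and N5 bears its hydrogen and a formal positive charge.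

Counted from the minimum at the reactant end of the path: electronic energies, gas phase, geometries from B3LYP-D3(BJ)/def2-SVP throughout. From B3LYP-D3(BJ)/def2-SVP to ωB97M-V/def2-TZVP this step's barrier goes from 90.4 kcal/mol to 93.1 kcal/mol: by +2.7 kcal/mol. Its class, 94 steps computed alike, has a median of +5.3 kcal/mol for that change, with eight of ten from +0.8 kcal/mol to +9.3 kcal/mol: this step lies inside that span. An estimate for a next step of the class computed alike: its barrier at B3LYP-D3(BJ)/def2-SVP and the class's median on top, 4.5 kcal/mol either way, for the barrier at ωB97M-V/def2-TZVP; eight of ten or more of the counted steps bear that out. Taken as it is, this step's barrier at B3LYP-D3(BJ)/def2-SVP misses the one at ωB97M-V/def2-TZVP by 2.7 kcal/mol; once the median is added the distance is 2.6 kcal/mol (the sum: 95.7 kcal/mol): within the allowance. This step is one of the 94 steps counted.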